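`COC(=O)C[C:2](=O)[O:6]/[CH:5]=[N:8]/C>>COC(=O)C[C:2](=O)[N:8](C)[CH:5]=[O:6]`

`C/[N:8]=[CH:5]/[O:6][CH:2]=O>>C[N:8]([CH:5]=[O:6])[CH:2]=O`

The pair shown is made of two reactions of a single class: from left to right as drawn, a Mumm rearrangement each time.

Notes to self: the reacting core is the same in both reactions, with the same labels. The left-hand side of each is one molecule. C2 is a carbonyl carbon with a single bond to O6, O6 has a single bond to C5, C5 bears one hydrogen and a double bond to N8, and N8 carries a methyl group. The right-hand side is again one molecule. N8 now carries three carbons, namely C2, C5 and its methyl group, and C5 is a formyl carbon ending in O6.

Bond changes, for both: N8-C2 is the new bond. O6-C2 is lost. C5-O6 rises to a double bond, and C5-N8 drops to a single bond.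

The one changed group sits directly on C2, an atom whose bonds change, and it stands there on both sides. In the hydrogen member it is a single hydrogen, which makes C2 a formyl carbon on each side. In the (methoxycarbonyl)methyl member, a methylene carbon stands on C2 and the ester group stands on that methylene carbon, one atom removed from C2.

One definition serves both members: right-hand side less left-hand side, taken between the reactant and the product, each at its lowest located minimum; lower means further towards the negative; at 1.0 kcal/mol or less apart, two reaction energies are too close to call; the four reaction energies are computed at B3LYP-D3(BJ)/def2-SVP for the gas phase; neither kind of energy has structures of its own: structures and harmonic frequencies are those of B3LYP-D3(BJ)/def2-SVP; each free energy is that of ideal gases at 1 atm and 298.15 K.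

In electronic energy the reaction energy of the (methoxycarbonyl)methyl member is -20.3 kcal/mol and that of the hydrogen member -23.0 kcal/mol; the two differ by 2.7 kcal/mol, with the hydrogen member the lower.

Taken in free energy, the reaction energy is -18.3 kcal/mol in the (methoxycarbonyl)methyl member's case and -22.0 kcal/mol in the hydrogen member's; the two differ by 3.7 kcal/mol, with the hydrogen member the lower.

The hydrogen member's reaction energy less the (methoxycarbonyl)methyl member's equals the energy of an exchange on paper, in which the hydrogen member's reaction runs forwards and the (methoxycarbonyl)methyl member's backwards.

The shifts from electronic energy to free energy are +2.0 kcal/mol (the (methoxycarbonyl)methyl member) and +1.0 kcal/mol (the hydrogen member); the difference between the two changes by 1.0 kcal/mol, from -2.7 kcal/mol to -3.7 kcal/mol.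

For 136 pairs from 109 reactions of the class, a reaction energy shifts by 1.6 kcal/mol in the median, a difference by 0.6 kcal/mol (sizes only); eight in ten differences change by 1.0 kcal/mol at most; for the 96 pairs that can be ranked in electronic energy, the ranking in free energy is the same in 91, reversed in none and too close to call in 5; that count includes this pair.

If the pair is a new one of this class, the difference in free energy can be put equal to the one in electronic energy, a rule that is off by 1.0 kcal/mol or less eight times out of ten; the lower member stays the lower in 91 of 96 pairs that can be ranked; for a single reaction energy the median shift is 1.6 kcal/mol, two times the difference's 0.6 kcal/mol or more; what is measured is the change of the kind of energy, not the error of the harmonic treatment.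

Carried over unchanged, this pair's difference would be off by 1.0 kcal/mol, within the 1.0 kcal/mol allowed; and the hydrogen member keeps the lower reaction energy from electronic energy to free energy.

How often such an estimate holds was counted on some computed cases of the class; for further cases it may hold less often.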